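The five-membered ring of `COc1ccc(-[c:7]2[n:4][n:1](C3CC3)[c:2](=O)[o:6]2)cc1` runs C7, N4, N1, C2, O6 and back to C7. A cyclopropyl group sits on N1, an exocyclic carbonyl oxygen sits on C2, and a 4-methoxyphenyl group sits on C7. The partner `O=[c:2]1[o:6][c:7](-c2cccc(F)c2)[n:4][n:1]1C1CC1` carries a 3-fluorophenyl group at C7, and the rest of its structure is identical. The reaction of the first member, as drawn, is `COc1ccc(-[c:7]2[n:4][n:1](C3CC3)[c:2](=O)[o:6]2)cc1>>COc1ccc([C:7]#[N+:4][N-:1]C2CC2)cc1.O=[C:2]=[O:6]`. Two bonds break, C7-O6 and N1-C2, and carbon dioxide departs. C2-O6 gains double-bond character, as the drawn carbon dioxide shows, and C7-N4 becomes a triple bond. What remains is the chain C7, N4, N1, with a positive charge drawn on N4 and a negative charge drawn on N1. The varied group therefore stands directly on a reacting atom, at one end of the breaking bond C7-O6.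

The forecaster reasoned that C7 would acquire cationic character as the carbon-oxygen bond stretched. It expected the para methoxy oxygen to pass its lone pair through the ring onto that carbon. The forecaster judged that a meta fluorine would offer no such path and would withdraw weakly. The forecaster concluded that the 4-methoxyphenyl member would have the lower barrier, and it guessed a size for the gap.

What follows is electronic energy at ωB97M-V/def2-TZVP on geometries from B3LYP-D3(BJ)/def2-SVP in the gas phase, with each barrier counted from the minimum at the reactant end of the path, wherever nothing else is named. The blind forecast that the 4-methoxyphenyl member would have the lower barrier holds: the barrier in electronic energy above the minimum at the reactant end of the path at ωB97M-V/def2-TZVP//B3LYP-D3(BJ)/def2-SVP in the gas phase for the 3-fluorophenyl member, 62.4 kcal/mol, is higher than that for the 4-methoxyphenyl member, 59.2 kcal/mol. On the size of the gap, the blind forecast of 2.0 kcal/mol for the gap by which the 4-methoxyphenyl member would lie below the other, both barriers taken in electronic energy above the minimum at the reactant end of the path at ωB97M-V/def2-TZVP//B3LYP-D3(BJ)/def2-SVP in the gas phase, came out 1.2 kcal/mol too small, which counts as a hit. Set side by side, the barrier in electronic energy above the minimum at the reactant end of the path at ωB97M-V/def2-TZVP//B3LYP-D3(BJ)/def2-SVP in the gas phase of the 4-methoxyphenyl member lies 3.2 kcal/mol below that of the 3-fluorophenyl member.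

The transition states come next, and the bond orders are of Wiberg's kind, in the IAO basis, at B3LYP-D3(BJ)/def2-SVP. The bond to examine at the outset is C7-O6, which ends on the substituted carbon. C7-O6 at the transition state of the 4-methoxyphenyl member, 2.52 Å, is longer than that bond at the transition state of the 3-fluorophenyl member, 2.46 Å. Turning to the other breaking bond and to the progress of both, the two members are about the same in the N1-C2 distance, the share of its change in bond order that C7-O6 has made and the share of its change in bond order that N1-C2 has made, all at the transition state. Within each member, the two breaking bonds can also be set against each other. At the transition state of the 4-methoxyphenyl member, N1-C2 is less advanced than C7-O6, and at the transition state of the 3-fluorophenyl member, C7-O6 is further along than N1-C2. As for the position of the saddle point along the path, the transition state is late in both members.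

At the product end of the path, the reaction energy in electronic energy between the minima at the two ends of the path at ωB97M-V/def2-TZVP//B3LYP-D3(BJ)/def2-SVP in the gas phase for the 3-fluorophenyl member, 47.7 kcal/mol, and that for the 4-methoxyphenyl member, 47.3 kcal/mol, are about the same. A final pair of energies comes from the method used for the geometries. There the 4-methoxyphenyl member has a 53.7 kcal/mol barrier in electronic energy above the minimum at the reactant end of the path at B3LYP-D3(BJ)/def2-SVP in the gas phase for the 4-methoxyphenyl member. The 3-fluorophenyl member has a 55.7 kcal/mol barrier in electronic energy above the minimum at the reactant end of the path at B3LYP-D3(BJ)/def2-SVP in the gas phase for the 3-fluorophenyl member.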